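A: The step as drawn is `O(C(=O)/C=C\NC([C@H](C(C)(C)CO)[OH:3])=O)C.N1(CCCC1)c1cc[n+:8]([C:9](C(C)C)=O)cc1.[C:7](C)(=O)[O-:2]>>O=[C:9]([O:3][C@@H](C(CO)(C)C)C(=O)N/C=C\C(OC)=O)C(C)C.[C:7]([OH:2])(C)=O.C1N(c2cc[n:8]cc2)CCC1`.

B: What can you read off those structures?

A: In the substrate, O3 carries H3 and stands on the carbon next to the amide carbonyl. That carbon also bears a quaternary carbon with a hydroxymethyl arm. In the isobutyryl pyrrolidinopyridinium, the carbonyl carbon C9 is bonded to the ring nitrogen N8, which has the formal positive charge. The acetate has its formal negative charge on O2, which is bonded to C7. On the right, O3 is bonded to C9, the former H3 sits on O2, and N8 belongs to a neutral pyridine ring. So O3-C9 and H3-O2 form, while C9-N8 and O3-H3 break.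

As drawn, the step is an acyl transfer from an acyl pyridinium ion to an alcohol, with a carboxylate taking the proton.

B: What did the blind forecast make of this?

A: The forecaster had the structures, the bonds that change, the method and the questions, and no number. The forecaster judged the carbonyl at C9 to be strongly activated. The forecaster pictured a tight ion pair on the reactant side. Charge attraction should deepen that minimum, and the forecaster judged the base to be in position. The forecaster assumed that reaching the transition state would require no charge separation.

B: And the costs?

A: The forecaster expected acetate to be a very strong base in the gas phase, so proton removal should be easy. The main costs should be distorting the acyl group toward tetrahedral geometry, weakening C9-N8 and reorganising the ion pair. The forecaster inferred a barrier from those costs.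

B: What did it expect for the two bonds at O3?

A: It expected O3-C9 to be partly formed at the saddle point. That bond should be longer than in a tetrahedral intermediate but well inside contact distance. It expected O3-H3 to be clearly stretched, because acetate in the gas phase should pull strongly on the proton. The proton should lie slightly nearer O3 or close to the centre between the two oxygens.

B: Now the calculation. How high is the climb?

A: Both energies and geometries were computed with OrbMol v2 (a neural network potential). The potential imitates ωB97M-V with def2-TZVPD. Electronic energies were corrected by a small network taught on like steps at the potential's target DFT level. The scale is gas-phase electronic energy, from the reactant-side minimum; at the reactant end the molecules form a single complex. This step has a 6.7 kcal/mol barrier. The blind guess of 11.0 kcal/mol for the barrier lay 4.3 kcal/mol too high. The start is one located arrangement of the partners, in one conformer, which need not be the lowest.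

B: And the energy of the whole step?

A: The step comes with a reaction energy of -11.7 kcal/mol from start to end of the path, with the products together as one complex.

B: What does the transition state look like?

A: The Wiberg bond orders are those of GFN2-xTB. The transition state has O3-C9 with a bond order of 0.28 at the saddle, along with C9-N8 with a bond order of 0.83. On the proton's side it has O3-H3 with a bond order of 0.20 and H3-O2 with a bond order of 0.63. On the acetate it has C7-O2 with a bond order of 1.25.

B: Give me the lengths around C9.

A: The reactant has C9-N8 at 1.47 Å at the start of the path, and the transition state has a C9-N8 length of 1.52 Å in the transition state. The new bond appears at the saddle point with O3-C9 at 2.06 Å at the saddle. The forecast of 1.75 Å for O3-C9 ended up 0.31 Å too short. The product has O3-C9 at 1.38 Å at the path's product end.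

B: And the proton?

A: On the acetate oxygen, the product has H3-O2 measuring 0.98 Å at the product end of the path, and the transition state has H3-O2 of length 1.07 Å at the transition state. On the alcohol oxygen, the reactant has O3-H3 of length 1.01 Å at the path's reactant end, and the transition state has O3-H3 of length 1.41 Å in the transition structure. The guess of 1.20 Å for O3-H3 was 0.21 Å too short. At the saddle the proton lies nearer O2, not slightly nearer O3 or close to the centre as forecast. The electronic energies include no zero-point energy, and a hydrogen moves in this step. At the end of this path the pyridine has left the carbon; a shallow tetrahedral adduct on the way is not ruled out at the reference level.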